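Student: How do I work out by hand what the saddle point of this group swap looks like and how high it stands?

Here is the problem as it is set. Given is the reaction `[H]/N=[C:2](/C)[OH:6].C[C:8](=O)[NH2:1]>>C[C:8](=O)[OH:6].[H]/N=[C:2](\C)[NH2:1]`, in which the reactants `[H]/N=C(/C)O` and `CC(N)=O` give the products `CC(=O)O` and `[H]/N=C(\C)N`. What follows is electronic energy at B3LYP-D3/TZVP in the gas phase wherever nothing else is named, with each barrier counted from the separate reactants, each as the data set optimised it on its own. The energies are the RGD1 data set's own, at B3LYP-D3/TZVP; the set assigned the saddle point to this reaction with a trained classifier and reports no path followed from it at a DFT level; bond orders and charges are ours, at B3LYP-D3(BJ)/def2-SVP on the data set's geometries. Wanted are the barrier and the lengths of the four reacting bonds at the transition state.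

Begin with the drawn structures. In one reactant C2 carries a methyl group, a doubly bonded nitrogen and the hydroxyl oxygen O6. In the other, C8 carries a methyl group, a doubly bonded oxygen and the amino nitrogen N1. In the products O6 sits on C8 and N1 sits on C2. Two new bonds are needed, N1-C2 forms and C8-O6 forms. Two old ones go, C2-O6 breaks and C8-N1 breaks. The four reacting atoms C2, O6, C8 and N1 make up a ring of four atoms at the transition state.

What would one expect from the structures alone? The forecaster reasoned that both carbons would be pushed toward a nearly tetrahedral arrangement while their double bonds are still there. It reasoned that the lone pairs on oxygen and nitrogen would have to bridge two carbons at once, so the barrier should be very large. The forecaster thought that the doubly bonded nitrogen and oxygen could take up some electron density and soften the cost. The forecaster assumed that the products would be the more stable side, and it concluded that this would keep the breaking bonds from stretching as much as the forming ones. It expected the carbon-nitrogen bond to be the more stretched of the two breaking bonds.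

Now the height. For this case the calculation gives a barrier of 61.8 kcal/mol in electronic energy at B3LYP-D3/TZVP in the gas phase (above the separate reactants, each as the data set optimised it on its own). On that number, the blind forecast of 52.0 kcal/mol for the barrier in electronic energy at B3LYP-D3/TZVP in the gas phase (above the separate reactants, each as the data set optimised it on its own) came out 9.8 kcal/mol too low. For the balance of the two sides the calculation gives a reaction energy of 6.7 kcal/mol in electronic energy at B3LYP-D3/TZVP in the gas phase (between the molecules of the two sides, each as the data set optimised it on its own). Seen from the other side, it gives a reverse barrier of 55.0 kcal/mol in electronic energy at B3LYP-D3/TZVP in the gas phase (above the separate products, each as the data set optimised it on its own). At this level the reaction is uphill, so the forecaster's guess that the products would be the more stable side did not hold.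

Next the geometry of the ring. The calculated saddle point has N1-C2 at 1.58 Å and C8-O6 at 2.21 Å and C2-O6 at 1.77 Å and C8-N1 at 1.52 Å at the transition state. On the breaking bond to oxygen, the forecast of 1.85 Å for C2-O6 came out 0.08 Å too long, which counts as a hit. On the breaking bond to nitrogen, the forecast of 1.95 Å for C8-N1 came out 0.43 Å too long.

How far has each bond come? A word on the measures: charges are IAO charges and bond orders are Wiberg bond orders in the IAO basis, at B3LYP-D3(BJ)/def2-SVP on the data set's geometries. On the two forming bonds, N1-C2 has made 66% of its change in bond order at the transition state, and C8-O6 has made 16% of its change in bond order. On the two breaking bonds, C2-O6 has made 54% of its change in bond order, and C8-N1 has made 32% of its change in bond order. Comparing the forming bonds, N1-C2 is further along than C8-O6 at the transition state. For the two bonds that N1 holds, at the transition state, N1-C2 is further along than C8-N1. For the two bonds that O6 holds, at the transition state, C2-O6 is further along than C8-O6. The calculation assigns this ring a synchronicity of 0.71 at the transition state. As for the charges, it puts -0.70 e on O6 at the transition state and 0.48 e on C8.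

The answer: a barrier of 61.8 kcal/mol in electronic energy at B3LYP-D3/TZVP in the gas phase (above the separate reactants, each as the data set optimised it on its own); N1-C2 at 1.58 Å and C8-O6 at 2.21 Å and C2-O6 at 1.77 Å and C8-N1 at 1.52 Å at the transition state.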